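In `c1c(O)c(ccc1/C=[C:6]1/C(c2cccc(c2[CH2:5]1)OC)=O)O.c1ccc2C([N:2](C(c2c1)=O)[O:7])=O>>C(/c1ccc(O)c(c1)O)=[C:6]1\C(c2c(c(OC)ccc2)[CH:5]1)=O.[N:2]1([OH:7])C(c2ccccc2C1=O)=O`, H5-O7 forms and C5-H5 breaks. In kind, the step is a hydrogen atom transfer to the phthalimide N-oxyl radical. The hydrogen H5 sits on C5, a ring methylene carbon of the substrate. The substrate holds a five-membered ring with a ketone group, fused to a benzene ring that carries a methoxy group. C5 is bonded to C6 and to a carbon of that benzene ring, and the neighbouring benzene carbon bears the methoxy group. C6 bears the ketone carbon and an exocyclic double bond to a carbon that carries a phenyl ring with two hydroxyl groups. In the phthalimide oxyl, O7 stands on N2, and N2 lies between two carbonyl groups. In the products as drawn, C5 carries one hydrogen and an unpaired electron, and O7 carries the former H5. The drawn structures show C5-C6 and N2-O7 as single bonds on both sides.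

Where does H5 stand between C5 and O7 in the transition structure? What happens to C5-C6, next to the carbon that gives up H5, and to N2-O7, next to the oxygen that receives it? How high does the barrier lie, and what is the energy of the reaction?

The substrate has C5-H5 of length 1.09 Å at the path's start. The transition state has H5-O7 at 1.28 Å and C5-H5 at 1.28 Å. The product of the phthalimide oxyl has H5-O7 at 0.98 Å in the path's last minimum. Now the neighbouring bonds. C5-C6 appears with C5-C6 at 1.51 Å in the path's first minimum, a C5-C6 distance of 1.47 Å at the saddle point and a C5-C6 distance of 1.41 Å at the end of the path. N2-O7 appears with an N2-O7 length of 1.25 Å in the path's first minimum, an N2-O7 distance of 1.32 Å in the transition structure and an N2-O7 distance of 1.36 Å in the path's last minimum.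

That leaves the energies. For these, gas-phase electronic energy is meant, measured from the complex of both partners. Both geometries and energies stem from a neural network potential named OrbMol v2. The potential mimics ωB97M-V with def2-TZVPD. The electronic energies were corrected by a small network taught on related steps at the potential's target DFT level. The calculation gives the step an activation barrier of 23.5 kcal/mol. The computed balance of the step is a -5.2 kcal/mol reaction energy between the minima at either end, with the products together as one complex. Only one starting arrangement and conformer of the partners was followed. Electronic energies hold no zero-point energy, while a hydrogen moves in this step. Not drawn is a hydrogen bond at the end, from the former H5 to a bridging oxygen. The drawing leaves out a hydrogen bond from a hydroxyl hydrogen that stays on its atom to a carbonyl oxygen (two bonds from N2), present at the end.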